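`C=[N:4]/C=[C:5](/C)[CH:8]=C`

Two bonds are at stake in this step. C8-N4 forms, and C5-C8 breaks. The vinyl carbon C8 leaves the carbon C5 and ends up on the nitrogen N4.

What do the drawn structures say about the two ends? The reactant is `C=[N:4]/C=[C:5](/C)[CH:8]=C`. In it C5 carries a methyl group and the vinyl group that begins at C8, and C5 is double-bonded to the carbon that holds N4. The nitrogen N4 in turn is double-bonded to a terminal methylene group and bears no formal charge.

The product is `C=[N+:4](/C=[C-:5]/C)[CH:8]=C`. Here N4 keeps its methylene double bond and its link to the chain, and it takes on the vinyl group as a further substituent, so it is drawn with a positive formal charge. C5 has given up a substituent and is drawn with a negative formal charge. The whole step reads `C=[N:4]/C=[C:5](/C)[CH:8]=C>>C=[N+:4](/C=[C-:5]/C)[CH:8]=C`.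

At which level were the structures found? The saddle point and the minima on both sides of it were optimised at B3LYP-D3(BJ)/def2-SVP in the gas phase. The other two levels enter as single points on those geometries.

Three questions remain open. How high is the barrier at the level of the geometries? What does each of the other two levels give for it? What does each give for the reaction energy?

A convention comes before any energy: what follows is electronic energy at B3LYP-D3(BJ)/def2-SVP in the gas phase wherever nothing else is named, with each barrier counted from the minimum at the reactant end of the path.

For the barriers, on the geometries optimised at B3LYP-D3(BJ)/def2-SVP, the saddle point's and those of the minima on both sides, the barrier in electronic energy above the minimum at the reactant end of the path in the gas phase comes to 81.6 kcal/mol at B3LYP-D3(BJ)/def2-SVP, 81.4 kcal/mol at M06-2X/def2-TZVP and 81.9 kcal/mol at ωB97M-V/def2-TZVP.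

The reaction energies are next, in the same order of levels. The geometries' own level yields a reaction energy of 68.8 kcal/mol in electronic energy between the minima at the two ends of the path at B3LYP-D3(BJ)/def2-SVP in the gas phase. The next level has a reaction energy of 69.0 kcal/mol in electronic energy between the minima at the two ends of the path at M06-2X/def2-TZVP//B3LYP-D3(BJ)/def2-SVP in the gas phase. The third level comes to a reaction energy of 69.5 kcal/mol in electronic energy between the minima at the two ends of the path at ωB97M-V/def2-TZVP//B3LYP-D3(BJ)/def2-SVP in the gas phase.

Now the shifts of the barrier against the level of the geometries. In the calculation, going from B3LYP-D3(BJ)/def2-SVP to M06-2X/def2-TZVP//B3LYP-D3(BJ)/def2-SVP, in electronic energy in the gas phase, moves the barrier, counted from the minimum at the reactant end of the path, by 0.1 kcal/mol, which counts as about the same.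

For the third level, going from B3LYP-D3(BJ)/def2-SVP to ωB97M-V/def2-TZVP//B3LYP-D3(BJ)/def2-SVP, in electronic energy in the gas phase, moves the barrier, counted from the minimum at the reactant end of the path, by 0.3 kcal/mol, which counts as about the same.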